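`F[C:3]F.C[C:7](Cl)=[CH2:2]>>C[C@@:7]1(Cl)[C:3](F)(F)[CH2:2]1`

`F[C:3]F.CC[C:7](C)=[CH2:2]>>CC[C@@:7]1(C)[C:3](F)(F)[CH2:2]1`

Taken from left to right as drawn, the one reaction is an addition of a singlet carbene to an alkene (cyclopropanation) and so is the other.

The single change between the two structures is one group: a chlorine atom in the chloro member, an ethyl group in the ethyl member. On the left-hand side of each reaction stand two molecules: the carbene, whose carbon C3 carries two fluorine atoms, and an alkene with a double bond between the methylene carbon C2 and C7, which also carries a methyl group. On the right-hand side stands one molecule, containing a three-membered carbon ring. Every atom of the left-hand side is still present on the right-hand side. In both members, the right-hand side has two bonds that the left-hand side lacks, C3-C2 and C3-C7, and C2-C7 drops to a single bond. The changed group sits directly on C7, an atom whose bonds change: on the alkene carbon on the left-hand side, on a ring carbon on the right-hand side.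

Either member's reaction energy is a difference between the separate, relaxed molecules of the two sides: right-hand side less left-hand side; structures are not part of the comparison: reactants and products are the gas-phase ones in both media; lower means further towards the negative; at 1.0 kcal/mol or less apart, two reaction energies are too close to call; neither the kind of energy nor the level changes: each number is an electronic reaction energy at B3LYP-D3(BJ)/def2-SVP. The reaction energies in the gas phase are -51.1 kcal/mol (the chloro member) and -56.0 kcal/mol (the ethyl member); the difference comes to 4.9 kcal/mol, and the lower value belongs to the ethyl member. The chloro member has a reaction energy of -51.0 kcal/mol in a conductor-like polarizable continuum model of acetonitrile, the ethyl member one of -55.8 kcal/mol: the ethyl member is lower in reaction energy by 4.8 kcal/mol. Subtracting the chloro member's reaction energy from the ethyl member's gives the energy of a formal exchange: the ethyl member's reaction forwards, the chloro member's backwards. As the medium changes, the chloro member's reaction energy shifts by +0.1 kcal/mol, the ethyl member's by +0.2 kcal/mol; the difference was -4.9 kcal/mol and becomes -4.8 kcal/mol: a change of 0.1 kcal/mol. For 106 pairs from 78 reactions of the class, 0.2 kcal/mol is the median size of a difference's change, 0.4 kcal/mol that of a reaction energy's shift; in eight pairs out of ten the change is 0.5 kcal/mol or less; for the 65 pairs that can be ranked in the gas phase, the ranking in the conductor-like model of acetonitrile is the same in 64, reversed in none and too close to call in 1; that count includes this pair. For one more pair from the class, the difference in the gas phase is kept as the estimate in the conductor-like model of acetonitrile, with 0.5 kcal/mol either way covering eight cases out of ten; the lower member stays the lower in 64 of 65 pairs that can be ranked; for a single reaction energy the median shift is 0.4 kcal/mol, two times the difference's 0.2 kcal/mol or more; the accuracy of the continuum model is not what these counts test. This pair: a change of 0.1 kcal/mol in the difference, within the 0.5 kcal/mol that covers eight pairs in ten; and the ethyl member keeps the lower reaction energy from the gas phase to the conductor-like model of acetonitrile.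

How often such an estimate holds was counted on some computed cases of the class; for further cases it may hold less often.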